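`Clc1cccc([C:2]#[N+:5][O-:6])c1.C[C:4]#[CH:1]>>C[c:4]1[o:6][n:5][c:2](-c2cccc(Cl)c2)[cH:1]1`

`Clc1cccc([C:2]#[N+:5][O-:6])c1.CO[C:4]#[CH:1]>>CO[c:4]1[o:6][n:5][c:2](-c2cccc(Cl)c2)[cH:1]1`

Each of the two reactions drawn here, read from left to right, is a 1,3-dipolar cycloaddition of a nitrile oxide to an alkyne.

One change between the two structures: the group on C4 of the alkyne is methyl in the methyl member and methoxy in the methoxy member. Everything else in the drawing is shared. The partner is the same nitrile oxide in both: a benzene ring with chlorine meta to the ring carbon that carries C2, then a C2-N5 triple bond, with the positive charge on N5 and the negative charge on O6. The alkyne is propyne for the methyl member and methoxyacetylene for the methoxy member, with C1 as the terminal carbon bearing hydrogen and C4 as the carbon bearing the group. Two bonds form in each reaction: C2-C1 and O6-C4. No bond is drawn as breaking; C2-N5 and C1-C4, triple in the reactants, are ring bonds in the products. The varied group sits directly on C4, an atom of the new O6-C4 bond, attached through carbon in the methyl member and through oxygen in the methoxy member. The products are isoxazoles: a ring of five atoms running C1, C2, N5, O6, C4, with the chlorophenyl group on C2, hydrogen on C1 and the varied group on C4.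

No lower barrier is named where the two lie within 1.0 kcal/mol; for either member a barrier is the height above the separated molecules; the numbers compared are electronic energies in the gas phase; the energies at both levels rest on the geometries optimised at B3LYP-D3(BJ)/def2-SVP.

At B3LYP-D3(BJ)/def2-SVP, the methyl member has a barrier of 10.4 kcal/mol and the methoxy member one of 7.9 kcal/mol, a gap of 2.5 kcal/mol with the methoxy member as the lower.

The barriers at B3LYP-D3(BJ)/def2-TZVP are 12.6 kcal/mol for the methyl member and 10.4 kcal/mol for the methoxy member; between the two lies a gap of 2.2 kcal/mol, the methoxy member being the lower.

With the change of level the methyl member's barrier moves by +2.2 kcal/mol and the methoxy member's by +2.5 kcal/mol; with its sign, as the methoxy member's barrier less the methyl member's, the gap reads -2.5 kcal/mol and then -2.2 kcal/mol: a move of 0.3 kcal/mol.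

Among 244 counted pairs that 171 reactions of the class form, the median size of a barrier's move is 2.5 kcal/mol, that of a gap's move 0.3 kcal/mol; 0.8 kcal/mol or less is the move of eight gaps in ten; where the gap is called at B3LYP-D3(BJ)/def2-SVP, in 130 pairs, the order holds at B3LYP-D3(BJ)/def2-TZVP in 112, turns in none and is too close to call in 18; this pair is among those counted.

With a further pair of the class in view, the gap at B3LYP-D3(BJ)/def2-SVP stands for the gap at B3LYP-D3(BJ)/def2-TZVP, give or take 0.8 kcal/mol in eight cases of ten; a barrier by itself moves by 2.5 kcal/mol in the median, at least twice as far as a gap (0.3 kcal/mol); the 0.8 kcal/mol comes from the spread of the gaps' moves and says nothing of the error of either level.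

This pair's own move of the gap, 0.3 kcal/mol, lies within the 0.8 kcal/mol that covers eight cases of ten; and the order stands: the lower barrier is the methoxy member's at B3LYP-D3(BJ)/def2-SVP and at B3LYP-D3(BJ)/def2-TZVP.

How often such an estimate holds was counted on some computed cases of the class; for further cases it may hold less often.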